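`COc1cccc([C:8]#[N+:3][O-:1])c1.C1[CH:9]=[CH:4]1`

Two new bonds to make: C8-C9 and O1-C4. No bond is drawn as breaking outright. C9-C4 drops to a single bond, and C8-N3 goes from the triple bond on the left of the arrow to the double bond on the right. All of this happens in the same step, written out as `COc1cccc([C:8]#[N+:3][O-:1])c1.C1[CH:9]=[CH:4]1>>COc1cccc([C:8]2=[N:3][O:1][C@@H:4]3C[C@H:9]23)c1`.

The first molecule, `COc1cccc(C#[N+][O-])c1`, is a benzene ring with two substituents meta to each other: a methoxy group and an unbranched chain of three atoms, labelled in `COc1cccc([C:8]#[N+:3][O-:1])c1`. C8 is the ring-bound end of that chain and carries the triple bond to N3. N3 bears a formal positive charge and O1, the terminal atom, a formal negative charge. The two ends of the chain are therefore C8 and O1, with N3 between them.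

The second molecule, `C1=CC1`, is a three-membered carbon ring, labelled `C1[CH:9]=[CH:4]1`. C9 and C4 are joined by the double bond, each carries one hydrogen, and the third ring atom is an unlabelled methylene carbon bonded to both. The ring has no substituents, so C9 and C4 are equivalent as drawn, and the labels alone tell them apart.

The groups at the reacting atoms: the substituted benzene ring on C8, the methylene carbon on C9 and C4. At the transition state the reacting atoms form a ring of five atoms.

The product, `COc1cccc(C2=NO[C@@H]3C[C@H]23)c1`, labelled `COc1cccc([C:8]2=[N:3][O:1][C@@H:4]3C[C@H:9]23)c1`, carries no formal charges. Its new ring has five members: C8 double-bonded to N3, N3 bonded to O1, O1 to C4, C4 to C9, and C9 back to C8. The three-membered ring stays, now saturated, and shares C9 and C4 with the new ring, so the product is a fused bicycle. The benzene ring stays on C8, with the methoxy group still meta to it. C4 and C9 each keep their hydrogen and are the two stereocentres drawn in the product.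

54 reactions that we have computed ourselves make up a card of this reaction's class: each, as drawn, a 1,3-dipolar cycloaddition of a nitrile oxide to an alkene, each with a path that joins its two ends; all of them pair a nitrile oxide with a cyclopropene. Energies are electronic energies at ωB97M-V/def2-TZVP//B3LYP-D3(BJ)/def2-SVP in the gas phase; a barrier counts from the separated molecules. On the card the middle eight tenths of the barriers run from 8.6 kcal/mol to 12.7 kcal/mol, around a median of 9.7 kcal/mol. As an estimate for a member left out, the median of the others has a mean absolute error of 1.4 kcal/mol; for 70% of the members it lies within two kcal/mol. Left out in its turn, this reaction is given 9.7 kcal/mol. Calculated, the barrier is 9.4 kcal/mol. Among the card's barriers this one lies inside the span that holds eight of ten. The estimate missed by 0.3 kcal/mol, too high; that is smaller than the card's mean error of 1.4 kcal/mol. At the saddle point, for C8-C9 the card's middle eight tenths run from 2.26 Å to 2.31 Å, the card's estimate is 2.28 Å, the calculated length 2.27 Å; for O1-C4 the card's middle eight tenths run from 2.35 Å to 2.52 Å, the card's estimate is 2.43 Å, the calculated length 2.42 Å. Judged by how far the bond changes have come, the transition state is early.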